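`c1ccc([N-:1][N+:4]#[CH:8])cc1.CC(=O)N[CH:3]=[CH2:9]`

The ring in which the bonds change has five atoms: N1, N4 and C8 from one molecule, C3 and C9 from the other. The reaction as drawn is `c1ccc([N-:1][N+:4]#[CH:8])cc1.CC(=O)N[CH:3]=[CH2:9]>>CC(=O)N[C@@H:3]1[N:1](c2ccccc2)[N:4]=[CH:8][CH2:9]1`. The step drawn here, read from left to right, is a 1,3-dipolar cycloaddition of a nitrile imine to an alkene. Reading the left side: N1 carries the phenyl ring and a formal negative charge, N4 a formal positive charge, and C8 is a terminal carbon with one hydrogen, triple-bonded to N4. In the partner, C3 carries the nitrogen of the acetamide group and is double-bonded to C9, the methylene end. Two bonds form, C8-C9 and N1-C3. C9-C3 drops to a single bond. C8-N4 is drawn triple on the left side and double in the product.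

Note for later: this is one saddle point, and its barrier can be quoted as several numbers. So what do I mean when I say "the barrier" here? How high is it in bare electronic energy? Where does it stand once zero-point energy, enthalpy and free energy come in? What do the treatment of low modes and the standard state do to it? And where does the step lead?

Here the level is ωB97M-V/def2-TZVP//B3LYP-D3(BJ)/def2-SVP in the gas phase, energies are told in electronic energy and a barrier is measured from the separated molecules, save where something else is named. Start with the bare number: the saddle point has a barrier of 3.2 kcal/mol above the separated molecules, in electronic energy at ωB97M-V/def2-TZVP//B3LYP-D3(BJ)/def2-SVP in the gas phase. Next rung, zero-point energy: the calculation has a barrier of 4.2 kcal/mol above the separated molecules, in electronic energy with zero-point energy at ωB97M-V/def2-TZVP//B3LYP-D3(BJ)/def2-SVP in the gas phase.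

The enthalpy of activation is the enthalpy of the transition state minus that of the separated molecules, where enthalpy is the electronic energy plus the zero-point, thermal and pressure-volume terms. For this saddle point the figure is a barrier of 3.7 kcal/mol above the separated molecules, in enthalpy at ωB97M-V/def2-TZVP//B3LYP-D3(BJ)/def2-SVP in the gas phase. Written as a shift, going from electronic energy to enthalpy at B3LYP-D3(BJ)/def2-SVP in the gas phase moves the barrier, counted from the separated molecules, by 0.5 kcal/mol: the two values count as about the same.

Free energy comes next, starting from the harmonic treatment, and the step has a barrier of 17.5 kcal/mol above the separated molecules, in free energy (harmonic, 1 atm) at ωB97M-V/def2-TZVP//B3LYP-D3(BJ)/def2-SVP in the gas phase. As a shift, going from electronic energy to free energy (harmonic, 1 atm) at B3LYP-D3(BJ)/def2-SVP in the gas phase raises the barrier, counted from the separated molecules, by 14.3 kcal/mol. Swap in the Grimme treatment of low modes and the calculation arrives at a barrier of 18.2 kcal/mol above the separated molecules, in free energy (low modes after Grimme, 1 atm) at ωB97M-V/def2-TZVP//B3LYP-D3(BJ)/def2-SVP in the gas phase. Here too, as a shift, going from electronic energy to free energy (low modes after Grimme, 1 atm) at B3LYP-D3(BJ)/def2-SVP in the gas phase raises the barrier, counted from the separated molecules, by 15.0 kcal/mol.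

Final switch: the standard state. With the harmonic treatment it gives a barrier of 15.6 kcal/mol above the separated molecules, in free energy (harmonic, 1 M) at ωB97M-V/def2-TZVP//B3LYP-D3(BJ)/def2-SVP in the gas phase. With the Grimme treatment of low modes, the same switch gives a barrier of 16.3 kcal/mol above the separated molecules, in free energy (low modes after Grimme, 1 M) at ωB97M-V/def2-TZVP//B3LYP-D3(BJ)/def2-SVP in the gas phase. As a shift, going from electronic energy to free energy (low modes after Grimme, 1 M) at B3LYP-D3(BJ)/def2-SVP in the gas phase raises the barrier, counted from the separated molecules, by 13.1 kcal/mol.

That leaves the far end of the path, the product with its new ring of N1, N4, C8, C9 and C3. The step has a -62.4 kcal/mol reaction energy between the minima at the two ends of the path, in electronic energy at ωB97M-V/def2-TZVP//B3LYP-D3(BJ)/def2-SVP in the gas phase. The same step has a -55.9 kcal/mol reaction energy between the minima at the two ends of the path, in electronic energy at B3LYP-D3(BJ)/def2-SVP in the gas phase.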